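Notes on this one: `C[C:2]#[N+:8][N-:6]/[C:3](C)=[C:1](/F)[CH3:7]>>C/[CH:2]=[N:8]/[N:6]=[C:3](/C)[C:1](F)=[CH2:7]`. C2 carries a methyl group and is triple-bonded to N8, which has the formal plus charge; N6 has the formal minus charge and is joined to C3. C3 carries a second methyl group and a double bond to C1, and C1 carries fluorine plus the methyl carbon C7, which holds H7. As drawn, from left to right, this step is a [1,6] shift of hydrogen from a methyl group, cis to the dipole on the far carbon of the vinyl group, to the nitrile carbon of an N-vinyl nitrile imine, giving an azine. This shift is one of two rival steps of this nitrile imine, and this calculation does not show it to beat the other, ring closure to a 4H-pyrazole. H7-C7 breaks and H7-C2 forms. C7-C1 rises to a double bond, C3-N6 rises to a double bond, and C1-C3 drops to a single bond. The product `[CH2:7]=[C:1](F)/[C:3](C)=[N:6]\[N:8]=[CH:2]\C` has no formal charges: C2 now bears the former H7 and a double bond to N8, and C7 is a methylene end. The geometries come from B3LYP-D3(BJ)/def2-SVP; the barriers, electronic energies in the gas phase, count from the reactant at its lowest located minimum. From B3LYP/def2-SVP to B3LYP-D3(BJ)/def2-SVP this step's barrier goes from 25.9 kcal/mol to 24.3 kcal/mol: by -1.6 kcal/mol. The median move among 99 steps of its class computed alike is -2.5 kcal/mol; eight of ten moves range from -3.3 kcal/mol to -0.9 kcal/mol: this step lies inside that span. For a next step of this class computed alike, add the class's median to its barrier at B3LYP/def2-SVP and allow 1.6 kcal/mol either way for the barrier at B3LYP-D3(BJ)/def2-SVP: in eight of ten cases or more a counted step stayed within the allowance. Taken as it is, this step's barrier at B3LYP/def2-SVP misses the one at B3LYP-D3(BJ)/def2-SVP by 1.6 kcal/mol; once the median is added the distance is 0.9 kcal/mol (the sum: 23.4 kcal/mol): within the allowance. The 99 steps counted do not include this step.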